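Within the ring that the reacting atoms form at the saddle point of `CC(=O)[CH:8]=[N+:1]=[N-:5].C/[N:3]=[CH:7]/CCC#N>>CC(=O)[C@@H:8]1[N:1]=[N:5][N:3](C)[C@H:7]1CCC#N`, which bonds change, and how far is the barrier of this step corrected from one kind of energy to the other?

The step drawn here, read from left to right, is a 1,3-dipolar cycloaddition of a diazo compound to an imine.

The ring at the saddle point has five reacting atoms: C8, N1 and N5 of the diazo compound, and C7 and N3 of the imine. The diazo compound `CC(=O)[CH:8]=[N+:1]=[N-:5]` carries an acetyl group on C8, and C8 also bears one hydrogen. C8 is bonded to N1, and N1 is bonded to the terminal nitrogen N5. N1 carries the formal positive charge and N5 the formal negative charge. The imine `C/[N:3]=[CH:7]/CCC#N` has its double bond between C7 and N3. N3 bears a methyl group. C7 bears one hydrogen and a chain of two methylene groups that ends in the cyano group. No bond of the cyano group or of the acetyl group changes in this step.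

Two bonds form. C8-C7 joins the carbon of the diazo compound to the carbon of the imine, and N5-N3 joins the terminal nitrogen of the diazo compound to the imine nitrogen. C8-N1 drops to a single bond, and C7-N3 drops to a single bond. N1-N5 is drawn as a double bond on both sides of the arrow.

The product `CC(=O)[C@@H:8]1[N:1]=[N:5][N:3](C)[C@H:7]1CCC#N` holds a new five-membered ring of two carbons and three nitrogens, in the sequence C8, N1, N5, N3, C7, and it is drawn with no formal charges. C8 keeps its acetyl group and hydrogen, C7 keeps its hydrogen and chain, and N3 keeps its methyl group. C8 and C7 are both stereocentres as drawn.

Both barriers count from the separated molecules, at B3LYP-D3(BJ)/def2-SVP, with geometries and harmonic frequencies of that level, as ideal gases at 298.15 K and 1 atm each; in this class two molecules meet at the saddle point. The Gibbs free energy of activation is the electronic barrier plus the changes in zero-point energy and thermal enthalpy, plus the entropy term, which is minus the temperature times the change in entropy. The barrier goes from 21.1 kcal/mol in electronic energy to 35.3 kcal/mol in free energy: by +14.2 kcal/mol. Two molecules become one unit at the saddle point, so free motion turns into vibration: the entropy term alone comes to +13.4 kcal/mol. In the 54 reactions counted for this class the median correction is +14.7 kcal/mol, four in five from +13.8 kcal/mol to +15.8 kcal/mol; here it lies inside that range. Among these reactions a correction of +14.7 kcal/mol brought the electronic barrier to the one in free energy, within a margin of 1.1 kcal/mol, in at least four cases in five. This reaction's own sum, 35.8 kcal/mol, misses the computed 35.3 kcal/mol by 0.5 kcal/mol: inside the margin.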